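`C/[CH:7]=[CH:1]/[CH:2]=[CH:9]/Cl.CN(C)C(=O)C[CH:6]=[O:3]`

I start with the groups on the reacting atoms. C9 carries the chlorine. C7 carries a methyl group. C6 is the aldehyde carbon, double-bonded to O3, and next to it sits a methylene that leads to the dimethylamide group. Here is the step as drawn: `C/[CH:7]=[CH:1]/[CH:2]=[CH:9]/Cl.CN(C)C(=O)C[CH:6]=[O:3]>>CN(C)C(=O)C[C@H:6]1[C@H:7](C)[CH:1]=[CH:2][C@H:9](Cl)[O:3]1`.

As drawn, from left to right, this step is a hetero-Diels-Alder reaction of a diene with a heterodienophile.

I commit to the bonds. The new bonds are C7-C6 and C9-O3, and the drawn product has a six-membered ring. C1-C2 rises to a double bond. C7-C1 drops to a single bond. C2-C9 drops to a single bond. C6-O3 drops to a single bond. The transition state is exo.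

Next I ask how hard this climb should be. The forecaster reasoned that the aldehyde was an ordinary carbonyl without activation. It thought the dimethylamide group would give only mild withdrawal from one carbon away. The forecaster argued that the chlorine would make the diene a poorer donor. It expected the methyl group on C7 to help donation only slightly. The forecaster concluded that with no acid catalyst the barrier would be ordinary for this reaction class.

Then I ask about the energy of the whole step. The forecaster reasoned that three pi bonds would be traded for two sigma bonds and a new carbon-carbon pi bond. It thought the step would run downhill. It expected an all-carbon case to release more because the strong carbon-oxygen pi bond would be given up here.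

Now I fix my terms. The level is ωB97M-V/def2-TZVP//B3LYP-D3(BJ)/def2-SVP in the gas phase, the energies are given in electronic energy and a barrier is counted from the separated molecules, unless something else is named.

I go to the saddle point. The calculation gives a 22.1 kcal/mol barrier above the separated molecules, in electronic energy at ωB97M-V/def2-TZVP//B3LYP-D3(BJ)/def2-SVP in the gas phase.

The blind forecast of 31.0 kcal/mol for the barrier in electronic energy above the separated molecules at ωB97M-V/def2-TZVP//B3LYP-D3(BJ)/def2-SVP in the gas phase lies 8.9 kcal/mol over the calculated value.

I keep the geometries and change the level. With the saddle point and the minima on both sides kept as optimised at B3LYP-D3(BJ)/def2-SVP, the barrier in electronic energy above the separated molecules in the gas phase comes to 15.3 kcal/mol at B3LYP-D3(BJ)/def2-SVP, 28.5 kcal/mol at B3LYP/6-31G(d), 20.9 kcal/mol at M06-2X/6-311+G(d,p), 23.0 kcal/mol at M06-2X/def2-TZVP and 22.1 kcal/mol at ωB97M-V/def2-TZVP.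

I take the shifts one at a time. From B3LYP-D3(BJ)/def2-SVP to B3LYP/6-31G(d)//B3LYP-D3(BJ)/def2-SVP the barrier, counted from the separated molecules, rises by 13.2 kcal/mol; both barriers are in electronic energy in the gas phase. On to the next comparison: from B3LYP-D3(BJ)/def2-SVP to M06-2X/6-311+G(d,p)//B3LYP-D3(BJ)/def2-SVP the barrier, counted from the separated molecules, rises by 5.6 kcal/mol; both barriers are in electronic energy in the gas phase. With the third, from B3LYP-D3(BJ)/def2-SVP to M06-2X/def2-TZVP//B3LYP-D3(BJ)/def2-SVP the barrier, counted from the separated molecules, rises by 7.7 kcal/mol; both barriers are in electronic energy in the gas phase.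

Last, I surround the molecules with a continuum. I take the two models of the one solvent. The barrier, counted from the separated molecules, rises by 2.6 kcal/mol on the way from the gas phase into a conductor-like polarizable continuum model of acetonitrile, at B3LYP-D3(BJ)/def2-SVP, in electronic energy. Likewise, the barrier, counted from the separated molecules, rises by 3.2 kcal/mol on the way from the gas phase into the SMD (solvation model based on density) continuum model of acetonitrile, at B3LYP-D3(BJ)/def2-SVP, in electronic energy.

I switch to the other solvent. The barrier, counted from the separated molecules, rises by 1.5 kcal/mol on the way from the gas phase into a conductor-like polarizable continuum model of toluene, at B3LYP-D3(BJ)/def2-SVP, in electronic energy. Its second model is next: the barrier, counted from the separated molecules, rises by 2.6 kcal/mol on the way from the gas phase into the SMD (solvation model based on density) continuum model of toluene, at B3LYP-D3(BJ)/def2-SVP, in electronic energy.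

That leaves the place where the step leads. The step ends with a reaction energy that comes to -32.7 kcal/mol between the separate, relaxed molecules of the two sides, in electronic energy at ωB97M-V/def2-TZVP//B3LYP-D3(BJ)/def2-SVP in the gas phase.

The blind forecast of -18.0 kcal/mol for the reaction energy in electronic energy between the separate, relaxed molecules of the two sides at ωB97M-V/def2-TZVP//B3LYP-D3(BJ)/def2-SVP in the gas phase lies 14.7 kcal/mol over the calculated value.

The path has a reaction energy that comes to -19.7 kcal/mol between the minima at the two ends of the path, in electronic energy at ωB97M-V/def2-TZVP//B3LYP-D3(BJ)/def2-SVP in the gas phase.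

I also note a reaction energy that comes to -14.7 kcal/mol between the minima at the two ends of the path, in electronic energy at B3LYP-D3(BJ)/def2-SVP in the gas phase.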